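Here is the reactant, an unsaturated aldehyde: `C/[CH:1]=[C:5](\C)[CH:2]=O`. The aldehyde carbon C2 carries the oxygen and its own hydrogen, H2, and it is bonded to C5. C5 carries a methyl group and is double-bonded to C1. C1 carries the other methyl group and one hydrogen, which goes by the label H1 in the second channel below.

Two channels are told here from this one structure. Channel 1 is drawn as `C/[CH:1]=[C:5](\C)[CH:2]=O>>C[CH2:1][C:5](C)=[C:2]=O`. C1-H2 forms and C2-H2 breaks, C5-C2 rises to a double bond, and C5-C1 drops to a single bond. The product is the ketene `CCC(C)=C=O`. Channel 2 is drawn as `C/[CH:1]=[C:5](\C)[CH:2]=O>>C[C:1]#[C:5]C.O=[CH2:2]`. C2-H1 forms, C1-H1 breaks, C5-C2 breaks, and C5-C1 rises to a triple bond. The product side holds two molecules: the alkyne `CC#CC` and formaldehyde, `C=O`. At the saddle point of each channel the reacting atoms form a ring of four atoms.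

What would a chemist make of this fork from the drawing alone? The forecaster reasoned that channel 1 would keep the heavy-atom skeleton intact. It reasoned that H2 would shift between two carbons of one delocalised system. The forecaster expected a product close to the reactant in energy. Channel 2 was expected to ask for more. A strong vinylic carbon-hydrogen bond and the C5-C2 bond would both have to break. The forecaster thought that the two products would lie high above the reactant. The forecaster argued that the saddle point would have to reorganise two heavy-atom bonds as well as the hydrogen. It reasoned that the carbonyl oxygen would give no help. The forecaster expected that channel 1 would have the lower barrier. It also guessed a size for the gap between the two.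

Barriers are counted from the reactant as the data set optimised it on its own; unless something else is named they are given in electronic energy, in the gas phase, at B3LYP-D3/TZVP. The energies are the RGD1 data set's own, at B3LYP-D3/TZVP; the set assigned each saddle point to its reaction with a trained classifier and reports no path followed from any of them at a DFT level; bond orders and charges are ours, at B3LYP-D3(BJ)/def2-SVP on the data set's geometries. The blind forecast that channel 1 would have the lower barrier holds: the barrier in electronic energy at B3LYP-D3/TZVP in the gas phase (above the reactant as the data set optimised it on its own) on channel 1, 70.5 kcal/mol, is lower than that on channel 2, 90.5 kcal/mol. On the size of the gap: the blind forecast of 15.0 kcal/mol for the gap by which channel 1 would lie below the other, both barriers taken in electronic energy at B3LYP-D3/TZVP in the gas phase (above the reactant as the data set optimised it on its own), came out 5.0 kcal/mol too small.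

The barrier in electronic energy at B3LYP-D3/TZVP in the gas phase (above the reactant as the data set optimised it on its own) of channel 2 lies 20.0 kcal/mol above that of channel 1. No winner is named among these channels: the data set holds further channels from this reactant that are not told here.

Now the geometry of the two saddle points. Take the moving hydrogen H2: C2-H2 at the transition state of channel 1, 1.39 Å, is shorter than C1-H2, 1.55 Å. The moving hydrogen of channel 2 is H1: C2-H1 at the transition state of channel 2, 1.25 Å, is shorter than C1-H1, 1.69 Å. Beside these stands a C5-C2 distance of 1.66 Å at the transition state of channel 2.

Bond orders are Wiberg bond orders in the IAO basis and charges are IAO charges, at B3LYP-D3(BJ)/def2-SVP on the data set's geometries. With that in hand, the overall shape of the two saddle points can be placed: the transition state is central in both channels. On C5-C2 beside the two bonds to H1: at the transition state of channel 2, C2-H1 is further along than C5-C2, and at the transition state of channel 2, C5-C2 is less advanced than C1-H1.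

Set the two channels side by side once again, this time for the molecules drawn at each end of the arrow: the reaction energy in electronic energy at B3LYP-D3/TZVP in the gas phase (between the molecules of the two sides, each as the data set optimised it on its own) on channel 1, 6.5 kcal/mol, is lower than that on channel 2, 44.7 kcal/mol.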